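Let us begin with what the forecaster had on the board: the structures, the list of bonds that change, the level and the medium. It had no length, no bond order and no energy from the calculation. We draw the same thing for ourselves: `C[C@@H:4]1[O:2][C:3](=O)[CH2:6][CH:1]=[C:8]1Br>>C/[CH:4]=[C:8](\Br)[CH:1]=[CH2:6].O=[C:3]=[O:2]`. As drawn, from left to right, this step is a retro-hetero-Diels-Alder loss of carbon dioxide from a 3,6-dihydro-2-pyranone to a diene.

Let us read the drawing slowly. The reactant is a six-membered ring. Walking round it, we pass C4, O2, C3, C6, C1 and C8, and then we are back at C4. C4 bears a methyl group, C3 bears the carbonyl oxygen, C6 is a methylene and C8 bears the bromine. The one double bond of the ring joins C1 and C8. Two bonds break, C6-C3 and C4-O2. C6-C1 rises to a double bond, C8-C4 rises to a double bond, and C1-C8 drops to a single bond. O2-C3 rises to a double bond, and C3 leaves as carbon dioxide. The methyl group and the bromine stay on the diene.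

The forecaster pictured six electrons moving in a ring. It reasoned that this loss of carbon dioxide should demand strong heating. The forecaster guessed a figure for the barrier on that ground. It thought C4-O2 would be the weaker and more polar of the two breaking bonds. The forecaster expected the methyl group on C4 to stabilize any cationic or radical-like character in that stretching bond. The forming carbon dioxide should help the oxygen side. The forecaster judged that C6-C3 would be a plain carbon-carbon bond next to a methylene. It expected C4-O2 to be further broken. The forecaster argued that the energy balance of the two sides should put the transition state in a central position. It guessed a distance for each of the two bonds at that central point.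

Now we turn to the calculation, and we take the geometry ahead of the energy. The path has a single stage. Its crest carries a single imaginary frequency of 507i cm-1. C6-C3 makes up 68% of the stretching of the two breaking bonds in the imaginary mode, and C4-O2 makes up 32% of the stretching of the two breaking bonds in the imaginary mode.

We take C6-C3 next. The calculation has a C6-C3 distance of 1.52 Å at the reactant end of the path and a C6-C3 distance of 1.77 Å at the transition state. The forecast of 2.20 Å for C6-C3 came out 0.43 Å too long.

We go on to C4-O2. On the oxygen side we find a C4-O2 distance of 1.44 Å at the reactant end of the path and a C4-O2 distance of 2.19 Å at the transition state. The forecast of 2.10 Å for C4-O2 came out 0.09 Å too short, which counts as a hit.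

Now the electrons. Charges are IAO charges and bond orders are Wiberg bond orders in the IAO basis, at B3LYP-D3(BJ)/def2-SVP. The two breaking bonds show a C6-C3 bond order of 0.61 at the transition state and a C4-O2 bond order of 0.27. Along the carbon chain we find a C6-C1 bond order of 1.29, a C8-C4 bond order of 1.41 and a C1-C8 bond order of 1.43. At the carbonyl carbon we see an O2-C3 bond order of 1.51. C6-C3 has covered 37% of the way to its product bond order, and C4-O2 has covered 71% of the way to its product bond order. On average the two breaking bonds stand at 54% of their change in bond order, with a synchronicity of 0.68 at the transition state. The blind forecast that the transition state would be central holds: the transition state is central.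

We look at two atoms of the ester group as well. The calculation assigns C3 with a charge of 0.52 e at the reactant end of the path and C3 with a charge of 0.54 e at the transition state. The ring oxygen appears as O2 with a charge of -0.33 e at the reactant end of the path and O2 with a charge of -0.45 e at the transition state.

That leaves the energy. The level is ωB97M-V/def2-TZVP//B3LYP-D3(BJ)/def2-SVP in the gas phase and the energies are given in electronic energy with zero-point energy, unless something else is named; a barrier is counted from the reactant at its lowest located minimum. For the whole step we write down a reaction energy in electronic energy with zero-point energy between the separate, relaxed molecules of the two sides at ωB97M-V/def2-TZVP//B3LYP-D3(BJ)/def2-SVP in the gas phase that comes to -2.1 kcal/mol. For the climb, on the geometries optimised at B3LYP-D3(BJ)/def2-SVP, the saddle point's and those of the minima on both sides, the barrier in electronic energy with zero-point energy above the reactant at its lowest located minimum in the gas phase comes to 34.9 kcal/mol at B3LYP-D3(BJ)/def2-SVP, 34.7 kcal/mol at B3LYP/6-31G(d), 44.3 kcal/mol at M06-2X/6-31G(d), 39.9 kcal/mol at PBE0-D3(BJ)/def2-SVP and 40.8 kcal/mol at ωB97M-V/def2-TZVP. The blind forecast of 42.0 kcal/mol for the barrier in electronic energy with zero-point energy above the reactant at its lowest located minimum at ωB97M-V/def2-TZVP//B3LYP-D3(BJ)/def2-SVP in the gas phase came out 1.2 kcal/mol too high, which counts as a hit.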